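The forecaster in this case could see the drawn step and the bonds that change in it, and it could see no number from the calculation. The step is `C[CH:3](C)[S:5][S@:7](CC#N)=[O:9]>>C[C:3](C)=[S:5].N#CC[S:7][OH:9]`. Reading the left-hand side, C3 carries two methyl groups, the hydrogen H3 and the sulfur S5. S5 is bonded to S7, and S7 carries the oxygen O9 and a cyanomethyl group. On the right, H3-O9 forms, while H3-C3 and S5-S7 break. C3-S5 rises to a double bond and S7-O9 drops to a single bond. H3, C3, S5, S7 and O9 are the reacting atoms, and at the transition state they form a ring of five atoms. The step drawn here, read from left to right, is a syn elimination of a thiosulfinate over five centres, giving a thiocarbonyl compound and a sulfenic acid.

The structures fix which bonds are at stake, and they leave the height of the barrier and the look of the transition state to reasoning. The forecaster reasoned that the sulfur-sulfur bond was weak and that O9 was a respectable acceptor for the hydrogen. It thought both features would ease the barrier. The forecaster argued that the new carbon-sulfur pi bond would be weak and would supply limited driving force. It expected a further cost from a hydrogen transfer angle far from linear. The two methyl groups should help a little by stabilising the developing thiocarbonyl, and the cyano group should make O9 slightly less basic. The hydrogen should lie roughly midway between C3 and O9, and the sulfur-sulfur bond should be stretched appreciably but remain unsevered. The forecaster reasoned that making and breaking would advance together, so that the transition state would sit centrally between reactant and products.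

The calculation can now be taken item by item, with the geometry first. For the bond between the two sulfur atoms, the optimised reactant has S5-S7 measuring 2.20 Å at the reactant end of the path, and the optimised saddle structure has S5-S7 measuring 2.62 Å at the transition state. The forecast of 2.65 Å for S5-S7 is 0.03 Å longer than the calculated value and counts as a hit. The hydrogen begins on carbon, with H3-C3 measuring 1.10 Å at the reactant end of the path. The transition state then shows H3-C3 measuring 1.35 Å at the transition state beside H3-O9 measuring 1.25 Å. The forecast of 1.30 Å for H3-O9 is 0.05 Å longer than the calculated value and counts as a hit. The other end of the path has H3-O9 measuring 0.99 Å at the product end of the path. Within the ring of reacting atoms, the transition state has an angle H3-C3-S5-S7 of -4° at the transition state.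

How high does this arrangement lie? For the energies that come next, unless the sentence names something else, read every energy as electronic energy at ωB97M-V/def2-TZVP on geometries from B3LYP-D3(BJ)/def2-SVP in the gas phase and every barrier as measured from the reactant at its lowest located minimum. Between the two sides of the step the calculation places a reaction energy of 13.9 kcal/mol between the separate, relaxed molecules of the two sides, in electronic energy at ωB97M-V/def2-TZVP//B3LYP-D3(BJ)/def2-SVP in the gas phase. Surroundings can be tried on the barrier as well: the barrier, counted from the reactant at its lowest located minimum, moves by 0.1 kcal/mol on the way from the gas phase into the SMD (solvation model based on density) continuum model of acetonitrile, at B3LYP-D3(BJ)/def2-SVP, in electronic energy: the two values count as about the same. In the second medium treated by that model, the barrier, counted from the reactant at its lowest located minimum, moves by 0.0 kcal/mol on the way from the gas phase into the SMD (solvation model based on density) continuum model of toluene, at B3LYP-D3(BJ)/def2-SVP, in electronic energy: the two values count as about the same. Turning from the medium to the method, one set of structures, the saddle point and the minima on both sides as optimised at B3LYP-D3(BJ)/def2-SVP, gives a barrier in electronic energy above the reactant at its lowest located minimum in the gas phase of 17.7 kcal/mol at B3LYP-D3(BJ)/def2-SVP, 18.1 kcal/mol at PBE0-D3(BJ)/def2-SVP, 26.7 kcal/mol at PBE0-D3(BJ)/def2-TZVP, 30.2 kcal/mol at ωB97X-D/def2-TZVP and 30.1 kcal/mol at ωB97M-V/def2-TZVP. The blind forecast of 30.0 kcal/mol for the barrier in electronic energy above the reactant at its lowest located minimum at ωB97M-V/def2-TZVP//B3LYP-D3(BJ)/def2-SVP in the gas phase lies 0.1 kcal/mol under the calculated value and counts as a hit.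

The look of the transition state remains to be examined. The charges are IAO charges and the bond orders are of Wiberg's kind, in the IAO basis, at B3LYP-D3(BJ)/def2-SVP. The three bonds named in the drawing stand at an H3-O9 bond order of 0.44 at the transition state, an H3-C3 bond order of 0.43 and an S5-S7 bond order of 0.38. The two bonds inside the ring whose order changes stand at a C3-S5 bond order of 1.34 and an S7-O9 bond order of 1.13. On the sulfinyl unit, the starting structure has S7 with a charge of 0.97 e at the reactant end of the path and O9 with a charge of -0.79 e. The corresponding entries for the transition state are S7 with a charge of 0.67 e at the transition state and O9 with a charge of -0.63 e. The migrating atom appears as H3 with a charge of 0.15 e at the reactant end of the path and as H3 with a charge of 0.24 e at the transition state. The path has a single stage. Along it, H3-O9 has made 57% of its change in bond order at the transition state, and H3-C3 has made 52% of its change in bond order. For the bond between the sulfur atoms, S5-S7 has made 52% of its change in bond order. H3-O9 and H3-C3 are about equally far along at the transition state, and at the transition state, H3-C3 and S5-S7 are about equally far along. The three forming and breaking bonds have made 54% of their change in bond order on average at the transition state. The blind forecast that the transition state would be central holds: the transition state is central.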